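On the left of `C[C@:8]1([CH:1]=O)[CH:3]=[CH:5][CH:9]=[C:7]1c1cccnc1>>C[C:8]1=[C:7](c2cccnc2)[CH:9]=[CH:5][C@@H:3]1[CH:1]=O`, C8 carries a methyl group and a formyl group with C1 as its carbon, and its ring neighbour C7 carries a pyridyl group. As drawn, from left to right, this step is a [1,5]-sigmatropic shift of an acyl group around a cyclopentadiene ring.

The carbon ring of the reactant has five members, and it runs C8, C3, C5, C9, C7 and back to C8. C8 is the ring atom with four single bonds. Its four partners are all different: the methyl carbon, C1, C3 and C7, which makes C8 a stereocentre as drawn. The reactant's two ring double bonds are C3-C5 and C9-C7, and the single bond C5-C9 joins them. C3, C5 and C9 each bear one hydrogen and no other group, so the ring neighbour that receives C1 is an unsubstituted carbon. The pyridyl group is joined to C7 through a carbon one atom away from the pyridine nitrogen, and the nitrogen itself is outside the bonds that change.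

C1-C8 breaks. C1-C3 forms. C1 keeps its oxygen and its hydrogen on both sides of the arrow. Four ring bonds change their order as well. C3-C5 drops to a single bond. C9-C7 drops to a single bond. C5-C9 rises to a double bond. C8-C7 rises to a double bond.

In the product, C3 is the ring atom with four single bonds, and it bears the formyl group and a hydrogen. C8 keeps its methyl group and C7 keeps its pyridyl group, and these two substituted carbons now share a double bond.

Both barriers are electronic energies in the gas phase, counted from the reactant at its lowest located minimum, on geometries from B3LYP-D3(BJ)/def2-SVP. This step's barrier is 14.1 kcal/mol at M06-2X/def2-TZVP and 15.5 kcal/mol at ωB97M-V/def2-TZVP: it moves by +1.4 kcal/mol. Over 136 steps of the class, computed alike, that change has a median of +1.6 kcal/mol; its middle eight tenths run from +1.2 kcal/mol to +1.9 kcal/mol: this step lies inside that span. What to allow for on a next step of this class computed alike: 0.4 kcal/mol around the barrier at M06-2X/def2-TZVP with the class's median added, as in eight of ten or more of these steps. On this step itself 14.1 kcal/mol with the median added gives 15.7 kcal/mol, 0.2 kcal/mol from the 15.5 kcal/mol at ωB97M-V/def2-TZVP: within that allowance; without the median added the miss is 1.4 kcal/mol; this step is one of the 136 steps counted.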